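At the reactant end of the path, before any bond has started to change, two molecules lie side by side, still unjoined: `C=C[C:3]#[N+:8][O-:2]` and `O=S(=O)(c1ccc(Cl)cc1)[C:4]#[N:1]`. The whole step as drawn is `C=C[C:3]#[N+:8][O-:2].O=S(=O)(c1ccc(Cl)cc1)[C:4]#[N:1]>>C=C[c:3]1[n:8][o:2][c:4](S(=O)(=O)c2ccc(Cl)cc2)[n:1]1`. The step drawn here, read from left to right, is a 1,3-dipolar cycloaddition of a nitrile oxide to a nitrile.

What does the nitrile oxide bring to the step? It brings a chain of three atoms: C3, N8 and O2. C3 is triply bonded to N8. N8 carries a formal positive charge, and O2, bonded to N8 alone, carries a formal negative charge. The two ends of the chain are C3 and O2.

What does the nitrile bring? It brings a cyano group, with C4 triply bonded to N1 and no formal charge on either atom. N1 is the open end of the molecule, and C4 is the atom that carries the rest of it.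

Which groups stand at the reacting atoms? C3 bears a vinyl group, attached directly through one carbon of its carbon-carbon double bond. C4 bears a sulfonyl group, whose sulfur holds two doubly bonded oxygens and a phenyl ring with chlorine opposite the sulfur. N1, N8 and O2 bear no group of their own. On the right of the drawing, the vinyl group is still on C3 and the sulfonyl group is still on C4.

Which new bonds join the two molecules? Two bonds form: C3-N1 and O2-C4. The nitrogen of the cyano group goes to the carbon of the nitrile oxide, and the carbon of the cyano group goes to the oxygen.

What becomes of the bonds already present? None of them breaks. C3-N8 and N1-C4 are triple on the left and are drawn as ring bonds, no longer triple, on the right. N8 and O2 stay bonded to each other, and the product carries no formal charges.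

What does the product look like? It has a five-membered ring of two carbons, two nitrogens and one oxygen, running C3, N8, O2, C4, N1 and back to C3. N1 stands between the two carbons.

What shape do the reacting atoms take on the way there? At the saddle point, C3, N8, O2, C4 and N1 form a ring of five atoms.

A bond's progress is the share made of its change in Wiberg bond order from end to end of the path; the energies, electronic, in the gas phase, at B3LYP-D3(BJ)/def2-SVP, count from the complex of the two partners. The step has a barrier of 13.6 kcal/mol and a reaction energy of -49.2 kcal/mol. The saddle point in numbers: C3-N1 2.09 Å (bond order 0.29) and O2-C4 2.15 Å (bond order 0.24).

There the two forming bonds have come 22% of their way on the mean; in its class, 59 steps computed alike, the median is 21% and eight of ten lie between 19% and 23%: this step lies at the upper edge of that span, within a point of its end. Up to a reaction energy of -52.5 kcal/mol, their median, these steps make up the more downhill half, with saddle points at a median of 20%; the other half at 22%: in this class the bonds have come less far at the saddle points of the more downhill steps; this step is of the less downhill half. Three classes, computed alike and ordered by their median reaction energies, each with that median and, behind it, the median of how far the bonds have come at its saddle points: this step's class, 59 steps: -52.5 kcal/mol, 21%; a 1,3-dipolar cycloaddition of a nitrile oxide to an alkene, 1,479 steps: -34.6 kcal/mol, 26%; a four-centre beta-elimination of a 2-substituted ethylsilane, 81 steps: -6.6 kcal/mol, 54%. Eight of ten or more of the steps of this step's class keep within 2 points of its median; allow for as much on a next step of the class; less far the more downhill that next step is. At the more reliable ωB97M-V/def2-TZVP the median reaction energy for the 1,3-dipolar cycloaddition of a nitrile oxide to an alkene would be about -45 kcal/mol in place of -34.6 kcal/mol.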